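Notes to self on the endo and exo fork for this cycloaddition. Both paths start from the same two molecules, the diene `N#C/[CH:9]=[CH:5]/[CH:2]=[CH2:8]` and the cyclic imide `CN1C(=O)[CH:3]=[CH:1]C1=O`. The diene carries its cyano group on C9, and C8 is the plain methylene end. The imide offers its ring double bond, C3-C1, flanked by the two carbonyl groups.

The list of bonds that change is identical for both paths. C8-C3 forms and C9-C1 forms. C8-C2 drops to a single bond, C5-C9 drops to a single bond, C3-C1 drops to a single bond, and C2-C5 rises to a double bond. The reacting atoms form a ring of six at the transition state in either case. What separates the paths is only the name of the approach and the stereocentre at C9 that comes with it. The endo path gives `CN1C(=O)[C@@H]2[C@H](C#N)C=CC[C@@H]2C1=O`. The exo path gives `CN1C(=O)[C@H]2[C@H](CC=C[C@@H]2C#N)C1=O`. Written out whole, the endo reaction is `N#C/[CH:9]=[CH:5]/[CH:2]=[CH2:8].CN1C(=O)[CH:3]=[CH:1]C1=O>>CN1C(=O)[C@H:3]2[CH2:8][CH:2]=[CH:5][C@@H:9](C#N)[C@H:1]2C1=O`.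

Questions to keep open while going through this. How far apart are the two new bonds at each saddle point? Do the two saddle points differ in geometry at all? How high is each barrier from the common zero? Does the energy of the products separate the paths?

Endo geometry to begin with. The diene is unsymmetrical, with a cyano group at one terminus only, and the thing to look at is the pair of forming distances. In the optimised structure, C8-C3 at the endo transition state, 2.17 Å, is shorter than C9-C1, 2.36 Å.

Now the exo saddle point, same question. Here C8-C3 at the exo transition state, 2.18 Å, is shorter than C9-C1, 2.37 Å.

Before saying anything on how far the bonds have come, a convention: bond orders are Wiberg bond orders in the IAO basis, at B3LYP-D3(BJ)/def2-SVP. Setting the two saddle points side by side, the two paths are about the same in the C8-C3 distance, the C9-C1 distance, the share of its change in bond order that C8-C3 has made and the share of its change in bond order that C9-C1 has made, all at the transition state. As for where they sit along the reaction, the transition state is early in both paths.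

Now the energies. Convention again, stated once for the rest of these notes: what follows is electronic energy at ωB97M-V/def2-TZVP on geometries from B3LYP-D3(BJ)/def2-SVP in the gas phase wherever nothing else is named, with each barrier counted from the separated molecules.

Products next, to get them out of the way. For the two stereoisomeric adducts, the reaction energy in electronic energy between the separate, relaxed molecules of the two sides at ωB97M-V/def2-TZVP//B3LYP-D3(BJ)/def2-SVP in the gas phase on the exo path, -44.2 kcal/mol, and that on the endo path, -45.2 kcal/mol, are about the same.

Then the barriers, both counted from the same pair of separated starting molecules. According to the calculation, going from the exo path to the endo path lowers the barrier in electronic energy above the separated molecules at ωB97M-V/def2-TZVP//B3LYP-D3(BJ)/def2-SVP in the gas phase by 2.7 kcal/mol, from 17.7 kcal/mol to 15.0 kcal/mol.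

The verdict that goes with that gap: the endo path is favoured over the exo path, of the paths computed.

One more thing worth writing down for later is how the same comparison looks with the energies taken straight from the method that made the geometries. There, the barrier in electronic energy above the separated molecules at B3LYP-D3(BJ)/def2-SVP in the gas phase on the endo path, 8.1 kcal/mol, is lower than that on the exo path, 10.8 kcal/mol.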